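I start with the drawing: `C[BH-:1](C)[O+:3]=[C:4](c1ccco1)C1CC1>>C[B:1](C)[O:3][C@H:4](c1ccco1)C1CC1`. C4 carries the furyl ring and the cyclopropyl ring, and it is double-bonded to O3. O3 bears a formal positive charge and joins C4 to B1. B1 bears a formal negative charge, two methyl groups and H1. The step drawn here, read from left to right, is a hydride shift from boron to carbon in the Lewis adduct of a borane and a carbonyl compound. H1-C4 forms, B1-H1 breaks, and C4-O3 drops to a single bond.

What should that cost? The forecaster reasoned that the formal charges would make C4 strongly electrophilic and H1 hydridic. It expected the link through O3 to hold these two centres close. The main cost should be bending B1-H1 toward C4. The forecaster thought the furyl and cyclopropyl groups would stabilise the reactant and raise the barrier slightly. It expected them to trim the energy released, because conjugation at C4 would be lost once that carbon became tetrahedral. The shift should still be fast, and the reaction should be downhill. The forecaster argued that a strong carbon-hydrogen bond and a neutral boron-oxygen single bond would replace a weak boron-hydrogen bond and a charged pi system.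

Now I need a number, so I fix the convention: the level is ωB97M-V/def2-TZVP//B3LYP-D3(BJ)/def2-SVP in the gas phase, the energies are given in electronic energy and a barrier is counted from the reactant at its lowest located minimum, unless something else is named. The calculation gives a 14.5 kcal/mol barrier at ωB97M-V/def2-TZVP//B3LYP-D3(BJ)/def2-SVP in the gas phase, in electronic energy, above the reactant at its lowest located minimum. On the height of this climb, the blind forecast of 13.0 kcal/mol for the barrier in electronic energy above the reactant at its lowest located minimum at ωB97M-V/def2-TZVP//B3LYP-D3(BJ)/def2-SVP in the gas phase was 1.5 kcal/mol too low, which counts as a hit.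

I go through the kinds of energy one at a time. Zero-point energy brings a 13.4 kcal/mol barrier at ωB97M-V/def2-TZVP//B3LYP-D3(BJ)/def2-SVP in the gas phase, in electronic energy with zero-point energy, above the reactant at its lowest located minimum. Enthalpy brings a 13.0 kcal/mol barrier at ωB97M-V/def2-TZVP//B3LYP-D3(BJ)/def2-SVP in the gas phase, in enthalpy, above the reactant at its lowest located minimum. Free energy comes next, with a 14.4 kcal/mol barrier at ωB97M-V/def2-TZVP//B3LYP-D3(BJ)/def2-SVP in the gas phase, in free energy (harmonic, 1 atm), above the reactant at its lowest located minimum. Treating the low modes gives a 14.0 kcal/mol barrier at ωB97M-V/def2-TZVP//B3LYP-D3(BJ)/def2-SVP in the gas phase, in free energy (low modes after Grimme, 1 atm), above the reactant at its lowest located minimum.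

The standard state of a free energy for a dissolved species is the fixed concentration at which that species is counted. Changing it gives a 14.4 kcal/mol barrier at ωB97M-V/def2-TZVP//B3LYP-D3(BJ)/def2-SVP in the gas phase, in free energy (harmonic, 1 M), above the reactant at its lowest located minimum. With the low modes treated as well, I get a 14.0 kcal/mol barrier at ωB97M-V/def2-TZVP//B3LYP-D3(BJ)/def2-SVP in the gas phase, in free energy (low modes after Grimme, 1 M), above the reactant at its lowest located minimum.

Now I keep the geometries and change the level. Keeping the structures of the saddle point and of the minima on both sides as B3LYP-D3(BJ)/def2-SVP gave them, the barrier in electronic energy above the reactant at its lowest located minimum in the gas phase is 16.6 kcal/mol at B3LYP-D3(BJ)/def2-SVP, 16.8 kcal/mol at B3LYP-D3(BJ)/6-31G(d), 15.0 kcal/mol at M06-2X/6-31G(d), 14.1 kcal/mol at M06-2X/def2-TZVP and 14.5 kcal/mol at ωB97M-V/def2-TZVP. I compare these one by one with the level that made the geometries. With B3LYP-D3(BJ)/def2-SVP as the reference, B3LYP-D3(BJ)/6-31G(d)//B3LYP-D3(BJ)/def2-SVP moves the barrier, counted from the reactant at its lowest located minimum, by no more than 0.2 kcal/mol, in electronic energy in the gas phase: the two values count as about the same. With B3LYP-D3(BJ)/def2-SVP as the reference, M06-2X/6-31G(d)//B3LYP-D3(BJ)/def2-SVP gives a barrier, counted from the reactant at its lowest located minimum, that is 1.6 kcal/mol lower, in electronic energy in the gas phase. With B3LYP-D3(BJ)/def2-SVP as the reference, M06-2X/def2-TZVP//B3LYP-D3(BJ)/def2-SVP gives a barrier, counted from the reactant at its lowest located minimum, that is 2.5 kcal/mol lower, in electronic energy in the gas phase.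

The medium is my last variation. I take toluene now. Going from the gas phase to a conductor-like polarizable continuum model of toluene at B3LYP-D3(BJ)/def2-SVP, in electronic energy, moves the barrier, counted from the reactant at its lowest located minimum, by 0.7 kcal/mol: the two values count as about the same. Going from the gas phase to the SMD (solvation model based on density) continuum model of toluene at B3LYP-D3(BJ)/def2-SVP, in electronic energy, raises the barrier, counted from the reactant at its lowest located minimum, by 1.2 kcal/mol. Acetonitrile is next. Going from the gas phase to a conductor-like polarizable continuum model of acetonitrile at B3LYP-D3(BJ)/def2-SVP, in electronic energy, raises the barrier, counted from the reactant at its lowest located minimum, by 1.2 kcal/mol. Going from the gas phase to the SMD (solvation model based on density) continuum model of acetonitrile at B3LYP-D3(BJ)/def2-SVP, in electronic energy, raises the barrier, counted from the reactant at its lowest located minimum, by 2.0 kcal/mol.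

Where does the step lead? The step ends with a -36.7 kcal/mol reaction energy at ωB97M-V/def2-TZVP//B3LYP-D3(BJ)/def2-SVP in the gas phase, in electronic energy, between the minima at the two ends of the path. I also note a -33.1 kcal/mol reaction energy at B3LYP-D3(BJ)/def2-SVP in the gas phase, in electronic energy, between the minima at the two ends of the path. I then count a -35.6 kcal/mol reaction energy at ωB97M-V/def2-TZVP//B3LYP-D3(BJ)/def2-SVP in the gas phase, in electronic energy, between the reactant and the product, each at its lowest located minimum. The blind forecast of -32.0 kcal/mol for the reaction energy in electronic energy between the reactant and the product, each at its lowest located minimum at ωB97M-V/def2-TZVP//B3LYP-D3(BJ)/def2-SVP in the gas phase was 3.6 kcal/mol too high.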